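What barrier and what transition state belong to the step `N#C[c:1]1[cH:7][cH:3]o[cH:5]1.COC(=O)[C:6](CO)=[CH2:2]>>COC(=O)[C@@:6]1(CO)[C@@H:5]2O[C@@H:3]([CH:7]=[C:1]2C#N)[CH2:2]1`?

The forecaster could see the structures, the bonds that change, the level, the medium and what was asked, and it could see no number of the calculation. The step drawn here, read from left to right, is a Diels-Alder reaction. Partner A is `N#C[c:1]1[cH:7][cH:3]o[cH:5]1`, which bears C1, C3, C5 and C7, and partner B is `[CH2:2]=[C:6](CO)C(=O)OC`, which bears C2 and C6. Partner A is a five-membered ring of C1, C7, C3, C5 and one oxygen, with the cyano group on C1. Partner B has the double bond C2-C6, with C2 as a methylene end and with both the ester group and the hydroxymethyl group on C6. As drawn, C3-C2 and C5-C6 form, C2-C6 drops to a single bond, C3-C7 and C1-C5 each drop to a single bond, and C7-C1 rises to a double bond. The product is bicyclic, with the ring oxygen as a bridge.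

The forecaster reasoned that the ring of partner A was a poor diene that would have to surrender its stabilisation. It also thought that the cyano group on C1 would drain electron density from the ring and that the ester group on C6 would drain it from the double bond. To the forecaster both partners were therefore electron-poor and mismatched. The forecaster concluded that the barrier should stand above what a plain furan with a simple acrylate would show. For the lengths, the forecaster reasoned that the terminal methylene C2 and the ring carbon C3 distant from the cyano group should make the shorter bond. The forecaster argued that C6 would become quaternary and that C5 would sit next to the cyano-bearing carbon. It expected these features and the polarisation of the double bond to delay C5-C6 and leave it long. The forecaster concluded that the transition state would be central rather than early or late.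

Now to the calculation: the setting, unless another is named: electronic energy, ωB97M-V/def2-TZVP//B3LYP-D3(BJ)/def2-SVP, the gas phase, with a barrier measured from the separated molecules. What does it cost to bring the partners to the saddle point? The electronic distortion energy of partner A at B3LYP-D3(BJ)/def2-SVP in the gas phase, 21.4 kcal/mol, is larger than that of partner B, 15.5 kcal/mol. The 21.4 kcal/mol of electronic energy to distort partner A, the 15.5 kcal/mol of electronic energy to distort partner B and the electronic interaction energy of -25.6 kcal/mol between them add up to the barrier of 11.3 kcal/mol in electronic energy above the separated molecules at B3LYP-D3(BJ)/def2-SVP in the gas phase. The same structures can be taken through other functionals. With the saddle point and the minima on both sides kept as optimised at B3LYP-D3(BJ)/def2-SVP, the barrier in electronic energy above the separated molecules in the gas phase comes to 11.3 kcal/mol at B3LYP-D3(BJ)/def2-SVP, 23.0 kcal/mol at B3LYP/6-31G(d), 12.8 kcal/mol at M06-2X/6-31G(d), 20.2 kcal/mol at ωB97X-D/def2-TZVP and 17.5 kcal/mol at ωB97M-V/def2-TZVP. On the height of the step, the blind forecast of 26.0 kcal/mol for the barrier in electronic energy above the separated molecules at ωB97M-V/def2-TZVP//B3LYP-D3(BJ)/def2-SVP in the gas phase came out 8.5 kcal/mol too high. The product side of the path carries a reaction energy of -15.7 kcal/mol in electronic energy between the separate, relaxed molecules of the two sides at ωB97M-V/def2-TZVP//B3LYP-D3(BJ)/def2-SVP in the gas phase. Turning to the frontier orbitals, the gap from the HOMO of partner A to the LUMO of partner B at B3LYP-D3(BJ)/def2-SVP, 5.7 eV, is smaller than the gap from the HOMO of partner B to the LUMO of partner A at B3LYP-D3(BJ)/def2-SVP, 6.2 eV.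

The transition state found is endo, with the ester carbonyl group s-cis to the double bond C2-C6 and with the reacting atoms in a ring of six atoms. The optimised saddle point has a C3-C2 distance of 1.94 Å at the transition state, set against a C3-C2 distance of 1.56 Å at the product end of the path. The blind forecast of 2.15 Å for C3-C2 at the transition state came out 0.21 Å too long. The second new bond shows a C5-C6 distance of 2.34 Å, set against a C5-C6 distance of 1.58 Å at the product end of the path. The blind forecast of 2.55 Å for C5-C6 at the transition state came out 0.21 Å too long.

How far have the bonds come? Charges are IAO charges and bond orders are Wiberg bond orders in the IAO basis, at B3LYP-D3(BJ)/def2-SVP. Between the two molecules, partner A has given up 0.13 e of charge at the transition state, and partner B has taken up 0.13 e of charge at the transition state. The computed saddle point carries a C3-C2 bond order of 0.54 at the transition state and a C5-C6 bond order of 0.30. C3-C2 stands at 57% of its change in bond order, and C5-C6 stands at 33% of its change in bond order. Along the path the bonds change in one stage. The two forming bonds have made 45% of their change in bond order on average at the transition state. The blind forecast that the transition state would be central holds: this is a central transition state.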